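Let us put on the board only what the forecaster could see: the drawn structures, the list of bonds that change, and the question that was asked. No energy and no geometry from the calculation was in front of it. The reactant is `N#C[C@H:3]1C[CH2:4][NH:7]1`, a four-membered ring with one nitrogen, N7, flanked by two carbons. C3 carries the cyano group and the hydrogen H3. C4, on the other side of N7, carries H4. With labels the whole step is `N#C[C@H:3]1C[CH2:4][NH:7]1>>[H][H].[N-]=C=[C:3]1C[CH+:4][NH:7]1`.

We read the changes straight off the drawing. C3-H3 breaks, C4-H4 breaks, and H3-H4 forms, so a hydrogen molecule leaves the ring. The organic product is `[N-]=C=[C:3]1C[CH+:4][NH:7]1`, drawn with a formal positive charge on C4 and a formal negative charge on the nitrogen of the former cyano group. The reacting atoms H3, C3, N7, C4 and H4 close a ring of five atoms at the transition state.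

Now the forecast. The forecaster reasoned that two carbon-hydrogen bonds are paid for with a single new bond between hydrogens. It reasoned that the product would carry separated charges inside a small ring, so the step should cost a great deal of energy. The forecaster pictured the two hydrogens reaching toward each other across the ring while both carbons rehybridize, and it expected poor overlap for the new bond. The barrier should therefore lie above the cost of the reaction itself, in the forecaster's view. From that energy cost the forecaster inferred that the transition state would look like the product side. It expected the new bond between the hydrogens to be stretched only a little beyond its final length. It expected C3-H3 to be clearly extended from its starting length.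

We turn to the geometry that the calculation gives. At the start we find a C3-H3 distance of 1.11 Å at the reactant end of the path and a C4-H4 distance of 1.11 Å. The saddle point shows lengths of 0.93 Å for H3-H4 and 1.67 Å for C4-H4 and 1.69 Å for C3-H3 at the transition state. For the hydrogen molecule that departs, the calculation gives an H3-H4 distance of 0.77 Å at the product end of the path. On the two carbon-hydrogen bonds side by side, C4-H4 at the transition state, 1.67 Å, and C3-H3, 1.69 Å, are about the same.

How far has each bond changed at that point? A word on the bookkeeping: the charges are IAO charges and the bond orders are of Wiberg's kind, in the IAO basis, at B3LYP-D3(BJ)/def2-SVP. The calculation gives an H3-H4 bond order of 0.58 at the transition state, along with a C3-H3 bond order of 0.31. As for the pair of bonds to carbon, C3-H3 and C4-H4 are about equally far along at the transition state. Across the set, on average the three forming and breaking bonds stand at 64% of their change in bond order at the transition state. The bond from C4 to the ring nitrogen also deserves a look, and here the calculation gives a C4-N7 bond order of 1.29. On the shape of the route, the path runs in one stage, and along the path C3-H3 and C4-H4 change together.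

Now we need energies, and for those the level is ωB97M-V/def2-TZVP//B3LYP-D3(BJ)/def2-SVP in the gas phase and the energies are given in electronic energy, unless something else is named; a barrier is counted from the minimum at the reactant end of the path. The calculation gives a barrier of 78.0 kcal/mol in electronic energy above the minimum at the reactant end of the path at ωB97M-V/def2-TZVP//B3LYP-D3(BJ)/def2-SVP in the gas phase. For the step from end to end it gives a reaction energy of 66.0 kcal/mol in electronic energy between the minima at the two ends of the path at ωB97M-V/def2-TZVP//B3LYP-D3(BJ)/def2-SVP in the gas phase.

That leaves the guesses, which we take one at a time. On the height of the climb: the blind forecast of 92.0 kcal/mol for the barrier in electronic energy above the minimum at the reactant end of the path at ωB97M-V/def2-TZVP//B3LYP-D3(BJ)/def2-SVP in the gas phase came out 14.0 kcal/mol too high. On the new bond between the hydrogens: the blind forecast of 0.92 Å for H3-H4 at the transition state came out 0.01 Å too short, which counts as a hit. On the bond at the carbon with the cyano group: the forecast of 1.55 Å for C3-H3 came out 0.14 Å too short, which counts as a hit. On the place of the saddle point along the path: the blind forecast that the transition state would be late holds: the saddle point is late.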